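`C/[N:9]=[N+:7](\C)[N-:8]C(=O)C(F)(F)F.C[Se][CH:2]=[CH2:6]>>C[Se][C@H:2]1[N:9](C)[N:7](C)[N:8](C(=O)C(F)(F)F)[CH2:6]1`

`CC(=O)[N-:8]/[N+:7](C)=[N:9]/C.C[Se][CH:2]=[CH2:6]>>C[Se][C@H:2]1[N:9](C)[N:7](C)[N:8](C(C)=O)[CH2:6]1`

Taken from left to right as drawn, each of the two reactions is a 1,3-dipolar cycloaddition of an azimine to an alkene.

Same in both the trifluoroacetyl member and the acetyl member: the alkene, with a methylseleno group on C2 and C6 as its methylene end, and the azimine's chain of nitrogens N9, N7, N8, with one methyl group on N9 and another on N7. The left-hand side of each reaction is these two separate molecules. In the azimine, N9 and N7 share a double bond, N7 carries the formal plus charge and N8 the formal minus charge.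

The right-hand side of each reaction is one molecule, a five-membered ring of three nitrogens and two carbons, with both formal charges gone. Round the ring the atoms run C2, N9, N7, N8, C6, and C6 closes onto C2. The new bonds are N9-C2 and N8-C6: two bonds form. N9-N7 drops to a single bond, and C2-C6 drops to a single bond.

The one change from member to member is the group on N8: trifluoroacetyl in the trifluoroacetyl member, acetyl in the acetyl member. Its carbonyl carbon is bonded directly to N8 on both sides, so the group sits on an atom whose bonds change. On the left, N8 is the negatively charged end of the chain; on the right, it is a ring atom bonded to C6. The three fluorines of the one group and the three hydrogens of the other stand further off, on the carbon attached to the carbonyl carbon.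

Lower means further towards the negative; at 1.0 kcal/mol or less apart, two reaction energies are too close to call; reactants and products keep the structures optimised at B3LYP-D3(BJ)/def2-SVP, at whichever level their energy is computed; a reaction energy is, for both members, the difference between the separate, relaxed molecules of the two sides, left-hand side subtracted from right-hand side; the four reaction energies are electronic energies, computed for the gas phase.

At B3LYP/def2-SVP the reaction energy of the trifluoroacetyl member is -33.8 kcal/mol and that of the acetyl member -39.4 kcal/mol; the difference comes to 5.6 kcal/mol, and the lower value belongs to the acetyl member.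

The reaction energies at B3LYP-D3(BJ)/def2-SVP are -42.9 kcal/mol (the trifluoroacetyl member) and -49.2 kcal/mol (the acetyl member); the acetyl member's reaction energy is the lower of the two, by 6.3 kcal/mol.

On paper, the acetyl member's reaction forwards and the trifluoroacetyl member's backwards add up to an exchange, whose energy is the acetyl member's reaction energy less the trifluoroacetyl member's.

From B3LYP/def2-SVP to B3LYP-D3(BJ)/def2-SVP, -9.1 kcal/mol is the shift of the trifluoroacetyl member's reaction energy and -9.8 kcal/mol that of the acetyl member's; with its sign, the difference is -5.6 kcal/mol before and -6.3 kcal/mol after the change, 0.7 kcal/mol apart.

In this class, where 300 pairs of 222 reactions are counted, signs aside, the median is 9.4 kcal/mol for a reaction energy's shift and 0.5 kcal/mol for a difference's change, and 1.1 kcal/mol bounds the change in eight pairs out of ten; a lower member can be named at B3LYP/def2-SVP in 228 pairs: at B3LYP-D3(BJ)/def2-SVP the same member is lower in 213, the other in none, and the call is too close in 15; this pair was itself counted for the class.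

Given a further pair from this class, take the difference at B3LYP-D3(BJ)/def2-SVP to be its value at B3LYP/def2-SVP: within 1.1 kcal/mol of that value eight times out of ten; the ranking is kept in 213 of 228 ranked pairs; single reaction energies are shifted at least twice as much, 9.4 kcal/mol against 0.5 kcal/mol in the median; the counts compare one setting with the other and give no verdict on either level.

The rule, applied to this pair, misses by 0.7 kcal/mol, within the 1.1 kcal/mol allowed; at B3LYP/def2-SVP as at B3LYP-D3(BJ)/def2-SVP, the lower reaction energy belongs to the acetyl member.

How often such an estimate holds was counted on some computed cases of the class; for further cases it may hold less often.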